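At the reactant end of the path, with every bond as drawn on the left, I have an open chain in front of me: `C=C/C(=C\C(C)=C=O)C(=O)C(F)(F)F`. The whole change, with labels on the reacting atoms, is `C[C:6](/[CH:1]=[C:5](/C(=O)C(F)(F)F)[CH:9]=[CH2:8])=[C:7]=O>>C[C:6]1=[CH:1][C:5](C(=O)C(F)(F)F)=[CH:9][CH2:8][C:7]1=O`. The step drawn here, read from left to right, is a six-electron ring closure of a dienylketene to a cyclohexa-2,4-dienone.

I read the left side along the chain. C7 is the ketene carbon, with one double bond to oxygen and another to C6. C6 carries a methyl group and has a single bond to C1. C1 has a double bond to C5. C5 carries a ketone side group ending in a trifluoromethyl group, and it has a single bond to C9. C9 has a double bond to C8, and C8 is the methylene end of the chain.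

Now the right side. The product `C[C:6]1=[CH:1][C:5](C(=O)C(F)(F)F)=[CH:9][CH2:8][C:7]1=O` has a six-membered carbon ring with a ring ketone. As drawn, C7-C8 forms and joins the two ends of the chain. C6-C1 rises to a double bond, and C5-C9 rises to a double bond. C7-C6 drops to a single bond. C1-C5 drops to a single bond, and C9-C8 drops to a single bond as well. The methyl group stays on C6, the side ketone stays on C5, and C7 keeps its oxygen.

That is what the drawing tells me, and the drawing carries no numbers. What follows is electronic energy at B3LYP-D3(BJ)/def2-SVP in the gas phase wherever nothing else is named, with each barrier counted from the minimum at the reactant end of the path. By bond order is meant the Wiberg bond order in the IAO basis.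

The atoms to watch are C7 and C8, the two ends of the new bond. At 1% of the stretch of the path in which the bonds change the electronic energy at B3LYP-D3(BJ)/def2-SVP in the gas phase is 2.2 kcal/mol above the minimum at the reactant end of the path, with C7-C8 at 2.60 Å (bond order 0.07).

Where does the transition state lie? The transition state lies at 36% of the stretch of the path in which the bonds change.

How far has the bond change come there? Judged by how far the bond change has come at the transition state, 23% (under 40% early, over 60% late), the transition state is early; the per cent of the stretch says where it lies on the way, which is another measure.

How high is the barrier? The calculation gives a barrier of 4.7 kcal/mol in electronic energy above the minimum at the reactant end of the path at B3LYP-D3(BJ)/def2-SVP in the gas phase. Right beside it stands a barrier of 7.9 kcal/mol in electronic energy above the minimum at the reactant end of the path at ωB97M-V/def2-TZVP//B3LYP-D3(BJ)/def2-SVP in the gas phase.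

At what point on the path is the new bond between C7 and C8 midway through its change? C7-C8 is half changed at 56% of the stretch of the path in which the bonds change. The path runs in one stage.

Back to C7 and C8 once more, further along the path. At 75% of the stretch of the path in which the bonds change the electronic energy at B3LYP-D3(BJ)/def2-SVP in the gas phase is 9.3 kcal/mol below the minimum at the reactant end of the path, with C7-C8 at 1.84 Å (bond order 0.74).

The point at 75% of that stretch is not the path's end: its energy stands 22.0 kcal/mol above the minimum at the product end of the path. For the step as a whole the calculation finds a -31.3 kcal/mol reaction energy in electronic energy between the minima at the two ends of the path at B3LYP-D3(BJ)/def2-SVP in the gas phase.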